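On seeing `C1CN(CCO1)NC(=O)N[c:2]1[cH:5]sc(-c2ccc(cc2)Cl)[n:7]1.[CH3:8]>>c1c(Cl)ccc(C2S[C@H:5]([C:2](NC(NN3CCOCC3)=O)[N:7]=2)[CH3:8])c1`, the forecaster reasoned that the new C5-C8 bond would form at the cost of the ring's aromatic character. It reasoned that the unpaired electron would move onto C2. There the electron should be delocalised into the ring imine unit through N7, and the lone pair of the urea nitrogen on C2 should stabilise it too. The chlorophenyl group might share some further spin density. The forecaster judged the ring double bond to be fairly electron-rich and the methyl radical to be nearly neutral to slightly nucleophilic, so polar assistance should be small. The forecaster argued that a well stabilised radical should make the step reasonably exothermic in electronic terms, so the transition state should come early. The electronic barrier was expected to sit somewhat below that of methyl addition to benzene. The forecaster assumed that the loss of entropy when two particles combine would dominate the free energy barrier. It expected a long forming bond at the saddle point, slightly longer than for a less favourable addition to benzene.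

As drawn, one bond forms, C5-C8, and none breaks. In the product, C5 bears the methyl group beside its hydrogen, sulfur and C2, and C2-C5 turns into a single bond. In kind, the step is an attack of a small carbon radical at a carbon of a five-membered aromatic ring. Gas-phase free energy (Grimme's treatment of low modes, at 298 K and 1 atm) is meant, measured from the separated molecules. The geometries and energies were computed with a neural network potential, OrbMol v2.

For the step as a whole, the computation returns a reaction energy of -20.4 kcal/mol, between the separate, relaxed molecules of the two sides. To react, the two molecules must surmount a 15.8 kcal/mol barrier. The blind guess of 16.0 kcal/mol for the barrier lies 0.2 kcal/mol over the calculated value. The path began from a single initial conformer.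

Now the geometry. The ring of the substrate has C2-C5 measuring 1.36 Å at the reactant end and a C2-N7 distance of 1.37 Å at the reactant end. On the other side of the step stand a C2-C5 distance of 1.51 Å at the end of the path, a C2-N7 distance of 1.29 Å at the end of the path and a C5-C8 distance of 1.53 Å in the path's last minimum. The saddle point has C2-C5 at 1.39 Å in the transition structure and a C2-N7 distance of 1.35 Å in the transition structure. For the new bond, the computed structure has a C5-C8 distance of 2.30 Å at the transition state. The guess of 2.27 Å for C5-C8 is 0.03 Å shorter than the calculated value. The potential approximates ωB97M-V with def2-TZVPD. The energy of the separated reactants was raised by four tenths of a kcal/mol, a correction fitted to DFT on steps of this kind.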